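In `CC(=O)[C:3]1=[CH:6][CH2:1][S:9](=O)(=O)[CH2:10][CH:8]=[C:2]1C>>CC(=O)/[C:3]([CH:6]=[CH2:1])=[C:2](\C)[CH:8]=[CH2:10].O=[S:9]=O`, S9 carries two oxo oxygens and is bonded to the methylene carbons C1 and C10. C1 is bonded to the methine carbon C6 and C10 to the methine carbon C8; C6 is bonded to C3, which bears an acetyl group, and C8 to C2, which bears a methyl group.

The step drawn here, read from left to right, is a cheletropic loss of sulfur dioxide from a 2,7-dihydrothiepine 1,1-dioxide to a hexa-1,3,5-triene whose middle double bond is cis along the chain.

In the triene that forms, the chain runs cis through the middle double bond, so the two other groups on that bond, one of them a methyl group, stand cis to each other; whether the bond is labelled E or Z depends only on the priority ranks of its groups.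

What ring does the reactant hold? Seven atoms close it, six carbons and one sulfur, with C3 bonded to C2 and double bonds drawn at C6-C3 and C2-C8.

Which bonds break? C1-S9 breaks and C10-S9 breaks in the same step, and S9 departs with its two oxygens as sulfur dioxide.

What becomes of the carbon skeleton? C1-C6 rises to a double bond, C8-C10 rises to a double bond, C3-C2 rises to a double bond, C6-C3 drops to a single bond and C2-C8 drops to a single bond. The open chain runs C1, C6, C3, C2, C8, C10, with the methylene carbons C1 and C10 at its two ends.

As its zero a barrier has the reactant at its lowest located minimum; every barrier here is an electronic energy at B3LYP-D3(BJ)/def2-SVP; the geometries are those optimised in the gas phase, and a solvent model enters by single-point energies on them.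

From the gas phase to a conductor-like polarizable continuum model of toluene this step's barrier goes from 23.1 kcal/mol to 23.9 kcal/mol, a shift of +0.8 kcal/mol with the change of medium.

Across the 137 steps counted in this class, the median shift of the barrier is +0.6 kcal/mol; eight of ten lie between +0.1 kcal/mol and +0.8 kcal/mol; this step is one of the counted; it lies at the upper edge of that span.

Should a further step of the class come up, the barrier in the gas phase plus 0.6 kcal/mol serves as the estimate of the one in the conductor-like model of toluene; the margin on that is 0.5 kcal/mol, the span's greatest distance from the median; the margin is on the shift alone, not on how true the continuum model is; the margin of this class is larger than half of its median shift (0.5 kcal/mol against 0.6 kcal/mol): in eight of ten counted steps the barrier shifts the same way, by +0.1 kcal/mol at one end and +0.8 kcal/mol at the other.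

On the present step 23.1 kcal/mol plus 0.6 kcal/mol comes out at 23.7 kcal/mol, and the calculation in the conductor-like model of toluene has 23.9 kcal/mol; the two lie 0.2 kcal/mol apart, inside the margin; had nothing been added, 0.8 kcal/mol would lie between the two. On the same geometries the more reliable ωB97M-V/def2-TZVP gives this step a gas-phase barrier of 40.3 kcal/mol.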